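Notes to self on one step, drawing first: `c1(n[c:6](nc(N)n1)[Cl:3])Nc1ccccc1.c1cc[c:1]([O-:7])cc1>>[c:1]1(ccccc1)[O:7][c:6]1nc(nc(n1)N)Nc1ccccc1.[Cl-:3]`. C6 carries Cl3 and has a ring nitrogen on each side. The other two ring carbons carry an amino group and a phenylamino group. O7 is the anionic oxygen of the phenoxide, bonded to C1 of its phenyl ring, and it stays bonded to C1 in the product. The negative charge is drawn on O7 among the reactants and on chloride among the products. So C6-O7 forms and C6-Cl3 breaks.

As drawn, the step is an attack of an anion at an aromatic carbon that carries a halogen.

What should this drawing do? The forecaster reasoned that the amino and phenylamino groups would push electron density into the ring and make it a weaker electrophile. The forecaster judged the phenoxide to be a fairly weak nucleophile. The forecaster argued that the anion would be strongly bound to the amino or phenylamino hydrogens. That binding should be largely given up when O7 moves onto C6. The forecaster concluded that this loss would raise the barrier. The forecaster pictured a single saddle point with O7 partly bonded to C6 and Cl3 clearly stretched. C6-O7 should stay clearly longer there than in the ether product.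

Now the saddle point itself. The optimised structure has 1.94 Å for C6-O7 and 1.77 Å for C6-Cl3 at the transition state. Beside that stand C6-Cl3 measuring 1.73 Å at the reactant end of the path and C6-O7 measuring 1.35 Å at the product end. Taking the forming bond now, the blind forecast of 1.85 Å for C6-O7 in the transition state came out 0.09 Å too short. The forecast of 2.00 Å for C6-Cl3 was 0.23 Å too long.

Next, the bond orders. Charges and Wiberg bond orders stem from GFN2-xTB. Around C6 the calculation yields a bond order of 0.36 for C6-O7 in the transition structure and a bond order of 0.91 for C6-Cl3, with a bond order of 1.25 for C1-O7 on the other side of O7. Which partner gives electrons? The phenoxide has given up charge at the transition state, and the substrate has taken up charge at the saddle point.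

Now the height of the step. Both geometries and energies are those of OrbMol v2, a neural network potential. For the energies, counting starts at the partners' complex, with gas-phase electronic energy, unless said otherwise. Here the calculation arrives at a barrier that comes to 5.1 kcal/mol. The blind forecast of 17.0 kcal/mol for the barrier lay 11.9 kcal/mol too high. For the step as a whole there is a reaction energy that comes to -31.3 kcal/mol from start to end of the path, where the products stay together as one complex. The path was followed from a single starting conformer. The potential was fitted to ωB97M-V with def2-TZVPD. To match DFT on like steps, the energy of the saddle point was lowered by three tenths of a kcal/mol.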